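Look first at the drawn structures, because everything today comes out of them. `C([C:9]#[CH:8])n1c2ccccc2c(-c2ccccc2)c(OCc2ccc(C(NO)=O)cc2)c1=O.C1(CCCCC1)[N:7]=[N+:3]=[N-:6]>>O=c1c(c(-c2ccccc2)c2c(n1C[c:9]1[n:6][n:3][n:7](C3CCCCC3)[cH:8]1)cccc2)OCc1ccc(C(=O)NO)cc1`

On the left you have the substrate. Its ring nitrogen carries a methylene group, that methylene holds C9, and C9 is triply bonded to the terminal carbon C8, which bears a hydrogen. Beside it stands the cyclohexyl azide, a chain of three nitrogens: N7 carries the cyclohexyl ring, N3 sits in the middle and N6 is the terminal atom. What must change? C8-N7 and C9-N6 are the new bonds. In the product, a five-membered ring of three nitrogens and two carbons hangs on that methylene group. The drawing shows a cycloaddition of an azide to a terminal alkyne that gives the 1,4-triazole.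

Before any numbers, let us reason as somebody with only the drawing would. The forecaster was given the structures, the changing bonds, the method and the questions, but no number. How high did the forecaster think the barrier was? The forecaster reasoned that the methylene group insulated the alkyne from the ring. It reasoned that only a weak inductive pull from the ring nitrogen remained. The forecaster assumed that the remote groups had no direct electronic effect. The barrier should therefore resemble that of a plain alkyl azide with a plain alkyne. Much of the cost should lie in bending the two partners, and the new bonds should repay it only in part.

And the two forming bonds? The forecaster reasoned that the terminal nitrogen N6 could approach closely, though C9 was the more substituted carbon. It reasoned that N7 carried the alkyl group but met the unsubstituted end C8. The forecaster judged that these effects nearly cancelled, and it expected C9-N6 to be slightly the shorter of the two at the saddle point.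

Now you can open the calculation. The energies and geometries were obtained with OrbMol v2 (a neural network potential). The potential stands in for ωB97M-V with def2-TZVPD. Geometries and energies both include a correction from a small network taught on similar steps at the potential's target DFT level. Gas-phase electronic energy is meant, counted from the complex of the two partners.

What about the step as a whole? Here the calculation returns a reaction energy that comes to -67.3 kcal/mol, from start to end of the path. And how high is the climb? The optimised saddle point gives a barrier that comes to 26.5 kcal/mol. The blind forecast of 22.0 kcal/mol for the barrier came out 4.5 kcal/mol too low. A single conformer and arrangement of the partners was followed, and a lower one is not ruled out.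

What does that saddle point look like? GFN2-xTB provided both the charges and the Wiberg bond orders. Take the new bonds: the structure has C8-N7 with a bond order of 0.28 at the saddle and C9-N6 with a bond order of 0.26. Then the old bonds of the two partners: the alkyne shows C8-C9 with a bond order of 2.57, and the azide shows N7-N3 with a bond order of 1.46 and N3-N6 with a bond order of 2.10.

For comparison, look at the product side, which has C8-N7 measuring 1.35 Å in the path's last minimum and a C9-N6 distance of 1.36 Å at the path's end. Now return to the saddle point and its distances. For the bond to the terminal carbon, the computed structure has C8-N7 at 2.11 Å at the saddle. The guess of 2.17 Å for C8-N7 turned out 0.06 Å too long. The bond to the terminal nitrogen comes out at a C9-N6 distance of 2.18 Å at the saddle. The guess of 2.12 Å for C9-N6 turned out 0.06 Å too short. The forecaster's expectation that C9-N6 would be the shorter of the two new bonds at the saddle point did not hold.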